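Which bonds change in this step, and how high is its barrier?

Let us begin with what sits on the reacting atoms in the drawing: `Fc1cccc(C[S@H+:5][SiH2-:1])c1>>Fc1cccc(C[S:5][SiH3:1])c1`.

The step drawn here, read from left to right, is a shift of a hydrogen from sulfur to silicon in the Lewis adduct of a silylene with a single thiol molecule, the second half of the insertion into the S-H bond, computed in the gas phase.

The left-hand molecule has S5 at its centre, with three neighbours: the hydrogen H5, the silicon Si1 and a methylene carbon. That carbon belongs to a benzyl group, and the ring of this group bears a fluorine at the meta position. S5 carries a formal positive charge. Si1 is bonded to S5 and to two hydrogens of its own, and it carries a formal negative charge, so the molecule as a whole is neutral. Reactant and product have the same atoms, and the step takes place within this one molecule: nothing joins it and nothing leaves it. Two of the drawn bonds change, and H5 stands in both of them. S5-H5 breaks and Si1-H5 forms. What is new in the product, `Fc1cccc(C[S:5][SiH3:1])c1`, is the silicon-hydrogen bond to H5: Si1 now bears three hydrogens as well as S5, S5 bears two neighbours, and neither atom carries a formal charge.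

Measured from the reactant at its lowest located minimum, the two barriers share one level, B3LYP-D3(BJ)/def2-SVP, which also gave geometries and harmonic frequencies; the gas counts as ideal, 1 atm, 298.15 K; in this class one molecule passes through the saddle point.

To reach a free energy of activation the electronic barrier is corrected for zero-point energy, for thermal enthalpy and, through minus the temperature times its change, for entropy.

A barrier of 13.4 kcal/mol in free energy stands beside this step's electronic barrier of 15.7 kcal/mol: the correction is -2.3 kcal/mol.

Among 141 steps of this class the correction runs from -2.8 kcal/mol to -1.7 kcal/mol in four cases of five, with -2.2 kcal/mol as its median; the step told here lies inside that range.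

An estimate for a further step of the class: its electronic barrier with 2.2 kcal/mol taken off, give or take 0.6 kcal/mol; at least four counted steps in five bear that out.

15.7 kcal/mol less 2.2 kcal/mol leaves 13.5 kcal/mol; computed: 13.4 kcal/mol; the gap, 0.1 kcal/mol, lies inside the margin.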